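We start with the rings: a piperazine with a methyl group on each carbon beside one nitrogen, a benzene ring on that nitrogen, a pyrazolopyrimidine on the opposite carbon of the benzene through its six-membered half, and a naphthalene bearing a sulfonamide, joined by a single bond to the five-membered half of the pyrazolopyrimidine: `[c:6]12[c:8](-[c:1]3[c:9]4c(c(S(=O)(N)=O)c[cH:5]3)ccc[cH:10]4)[cH:2]nn2cc(c[n:4]1)-c1ccc(cc1)N1[C@H](CNC[C@H]1C)C`. The neural network potential OrbMol v2 provided both geometries and energies. On the board we circle C8-C1, with C8 in the five-membered ring and C1 in the naphthalene. The sulfonamide sits on the naphthalene carbon across the ring from C1, on the line of that bond, and it swings with the naphthalene while the benzene and piperazine stay with the other side. No bond forms or breaks: this is the passage of two linked aromatic rings through a common plane. Of the four atoms beside the axis, C2 bears a hydrogen, C6 belongs to a fused ring, C5 bears a hydrogen and C9 belongs to a fused ring. Next we look at N4, bonded to C6 in the six-membered half, and at H10, on the naphthalene carbon bonded to C9. In the flat form C6 lines up with C5, and C2 with C9. The drawing leaves these questions open. How far from the flat form do the rings rest? Does the axis bond or the angle at C8 give way in passage? Which edge is the tighter squeeze? What does the turn cost, and does either form come out lower? We take the shape first, then the energies. At the transition state the twist of one ring against the other comes to 1°; it is about 45° in the form it leaves and about 45° in the form it reaches. The dihedral angle C6-C8-C1-C9 is 179° at the saddle point. C8-C1 is 1.48 Å in the transition state, against 1.47 Å in the form it leaves and 1.47 Å in the form it reaches. At the transition state the angle C2-C8-C1 comes to 133°; it is 130° in the form it leaves and 129° in the form it reaches. The potential imitates ωB97M-V in def2-TZVPD. Now we look along the two edges. On the edge where C6 faces C5, the closest contact at the saddle point is N4···H5 at 2.11 Å. Where C2 passes C9, the nearest approach is H2···H10 at 1.69 Å. Gas-phase electronic energy is meant, measured from the first minimum. The turn costs a climb of 5.8 kcal/mol to the saddle point. The path began from a single starting conformer. End minus start is 0.0 kcal/mol, too little to call one the lower. The rings can also pass the other way round, with the fused sides meeting. The passage with C6 facing C9 was not computed.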